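Start with what sits on the reacting atoms. In the azide `CC(C)[N:5]=[N+:2]=[N-:6]` the isopropyl group hangs on N5, the central nitrogen is N2, and N6 is the free end. In the alkene `[CH2:7]=[CH:8]C(N)=O` the primary amide group is attached to C8, while C7 is a plain methylene end. The product `CC(C)[N:5]1[N:2]=[N:6][CH2:7][C@H:8]1C(N)=O` is a ring of five atoms. N5-C8 forms and N6-C7 forms, so the nitrogen that bears the isopropyl group ends up next to the carbon that bears the amide group. The C8-C7 bond drops to a single bond, and so does the N5-N2 bond.

The forecaster reasoned that the main orbital interaction runs from the filled orbital of the azide to the empty orbital of the alkene. It reasoned that the filled orbital weighs heaviest on N5 and that the empty one is largest on C7. Pairing N5 with C8 should therefore leave the stronger orbital overlap unused, and the forecaster expected this to make the climb somewhat harder. The forecaster thought that contact between the isopropyl and amide groups would add a further cost. The s-trans form of the alkene was expected to change nothing much. For the reaction energy, the forecaster argued that trading two pi bonds for two sigma bonds should release a good deal of energy, and it thought that the azide's lost stabilisation and the new ring would take some of that back.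

Now the energies need a convention: what follows is electronic energy at ωB97M-V/def2-TZVP on geometries from B3LYP-D3(BJ)/def2-SVP in the gas phase wherever nothing else is named, with each barrier counted from the separated molecules. For this saddle point, with its ring of five reacting atoms, the calculation finds a barrier of 17.5 kcal/mol in electronic energy above the separated molecules at ωB97M-V/def2-TZVP//B3LYP-D3(BJ)/def2-SVP in the gas phase. On the height of the climb, the blind forecast of 22.0 kcal/mol for the barrier in electronic energy above the separated molecules at ωB97M-V/def2-TZVP//B3LYP-D3(BJ)/def2-SVP in the gas phase lies 4.5 kcal/mol over the calculated value. The two sides of the equation are separated by a reaction energy of -31.6 kcal/mol in electronic energy between the separate, relaxed molecules of the two sides at ωB97M-V/def2-TZVP//B3LYP-D3(BJ)/def2-SVP in the gas phase. The blind forecast of -33.0 kcal/mol for the reaction energy in electronic energy between the separate, relaxed molecules of the two sides at ωB97M-V/def2-TZVP//B3LYP-D3(BJ)/def2-SVP in the gas phase lies 1.4 kcal/mol under the calculated value and counts as a hit.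

The same saddle point can be quoted in other kinds of energy. As the first correction, going from electronic energy to electronic energy with zero-point energy at B3LYP-D3(BJ)/def2-SVP in the gas phase raises the barrier, counted from the separated molecules, by 1.4 kcal/mol. One step further, going from electronic energy to enthalpy at B3LYP-D3(BJ)/def2-SVP in the gas phase moves the barrier, counted from the separated molecules, by 0.7 kcal/mol, which counts as about the same. The free energy is another matter: going from electronic energy to free energy (harmonic, 1 atm) at B3LYP-D3(BJ)/def2-SVP in the gas phase raises the barrier, counted from the separated molecules, by 14.4 kcal/mol. With the low modes treated after Grimme, the result is a barrier of 32.4 kcal/mol in free energy (low modes after Grimme, 1 atm) above the separated molecules at ωB97M-V/def2-TZVP//B3LYP-D3(BJ)/def2-SVP in the gas phase. The standard state of a free energy for dissolved species fixes every species at one agreed concentration in place of one agreed gas pressure. Quoted on that footing, the computed value is a barrier of 30.5 kcal/mol in free energy (low modes after Grimme, 1 M) above the separated molecules at ωB97M-V/def2-TZVP//B3LYP-D3(BJ)/def2-SVP in the gas phase.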